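Take the drawn structure. `N1(C(=O)c2c(C1=O)cccc2)C[CH2:4][N:7]([c:3]1[c:6](cccc1C)C)[C:1]([CH2:2]N(CC)CC)=[O:5]` Begin at the diethylamino end: its nitrogen carries a methylene group, C2, and C2 is bonded to the carbonyl carbon C1, which holds O5. OrbMol v2 (a neural network potential) gave both energies and geometries. From C1 the chain passes to the amide nitrogen N7, and here lies the moving part, the bond C1-N7. The step is a rotation about the carbon-nitrogen bond of an N-aryl amide. N7 bears two further groups. C3 belongs to a benzene ring with a methyl group on each carbon flanking it, one of these being C6. C4 is a methylene group that leads through a second methylene to the nitrogen of a phthalimide.

The drawing leaves several questions open. Which group on N7 faces O5 before the turn, and which faces it afterwards? What happens to the length of C1-N7 at the top? Does the geometry at N7 hold, how does the aryl ring sit against the amide, and does C1-C2 take part? What does the crossing cost?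

C4 and C3 trade places: C4 is on the side of O5 at the start, C3 at the end. The dihedral angle O5-C1-N7-C4 is about 5° at the start, 115° at the saddle point and about -170° at the end. At the transition state the torsion angle O5-C1-N7-C3 comes to -93°; it is about 170° at the start and about 0° at the end. At the transition state C1-N7 stands at 1.44 Å; it is 1.37 Å at the start and 1.37 Å at the end. The total of the bond angles around N7 reads about 355° in the transition state, against 358° at the start and 359° at the end. At the transition state the departure from flat about N7-C3 comes to about 80°; it is about 85° at the start and about 75° at the end. C1-C2 reads 1.52 Å at the transition state, against 1.53 Å at the start and 1.53 Å at the end.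

The scale is gas-phase electronic energy, from the starting form, save where noted. The molecule meets a 21.1 kcal/mol barrier in electronic energy on its way over the top. The path started from one initial conformer. The end lies 5.8 kcal/mol above the start in electronic energy. The end form faces a barrier of 15.3 kcal/mol in electronic energy for the way back. The potential was trained to match ωB97M-V/def2-TZVPD. The same crossing carries a free energy barrier of 22.0 kcal/mol at 298 K (Grimme's treatment of low modes). In free energy at 298 K, end minus start is 6.2 kcal/mol. Just one of the two ways over the top was followed.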